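The azide `C[Si](C)(C)[N:2]=[N+:9]=[N-:8]` carries a trimethylsilyl group on N2, one end of its chain of three nitrogen atoms, and N8 stands at the other end with no substituent. The alkene `C[C:4]([N+](=O)[O-])=[CH2:1]` has a methyl group and a nitro group on C4, and C1 is a methylene end. The step as drawn is `C[Si](C)(C)[N:2]=[N+:9]=[N-:8].C[C:4]([N+](=O)[O-])=[CH2:1]>>C[Si](C)(C)[N:2]1[N:9]=[N:8][CH2:1][C@:4]1(C)[N+](=O)[O-]`. Two bonds form, N2-C4 and N8-C1, so a ring of five atoms closes in the product, with the silyl group on N2 and both the methyl and the nitro group on C4, next to it. C4-C1 drops to a single bond, and so does N2-N9. The step drawn here, read from left to right, is a 1,3-dipolar cycloaddition of an azide to an alkene.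

The saddle point of this step and the minima on both sides were optimised at B3LYP-D3(BJ)/def2-SVP, and every other level here is a single point on those geometries. At the saddle point the reacting atoms form a ring of five atoms. How high does the barrier stand at the level of the geometry? How far does that number differ at each of the other levels, and what is the reaction energy at each? The setting, unless another is named: electronic energy, B3LYP-D3(BJ)/def2-SVP, the gas phase, with a barrier measured from the separated molecules.

Take the shifts before the barriers, starting with the pair of levels that shares one functional across two basis sets. From B3LYP-D3(BJ)/def2-SVP to ωB97X-D/def2-SVP//B3LYP-D3(BJ)/def2-SVP the barrier, counted from the separated molecules, rises by 4.1 kcal/mol; both barriers are in electronic energy in the gas phase. Its partner on the other basis set comes next, where from B3LYP-D3(BJ)/def2-SVP to ωB97X-D/def2-TZVP//B3LYP-D3(BJ)/def2-SVP the barrier, counted from the separated molecules, rises by 10.1 kcal/mol; both barriers are in electronic energy in the gas phase. Another level is the next to ask about, and there from B3LYP-D3(BJ)/def2-SVP to M06-2X/6-311+G(d,p)//B3LYP-D3(BJ)/def2-SVP the barrier, counted from the separated molecules, rises by 4.4 kcal/mol; both barriers are in electronic energy in the gas phase. With a further level, from B3LYP-D3(BJ)/def2-SVP to PBE0-D3(BJ)/def2-TZVP//B3LYP-D3(BJ)/def2-SVP the barrier, counted from the separated molecules, rises by 4.8 kcal/mol; both barriers are in electronic energy in the gas phase. The last of the levels remains, and from B3LYP-D3(BJ)/def2-SVP to ωB97M-V/def2-TZVP//B3LYP-D3(BJ)/def2-SVP the barrier, counted from the separated molecules, rises by 7.2 kcal/mol; both barriers are in electronic energy in the gas phase.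

Now the barriers themselves, in the same order of levels. The calculation starts from a barrier of 11.4 kcal/mol at B3LYP-D3(BJ)/def2-SVP in the gas phase, in electronic energy, above the separated molecules. The pair that shares a functional opens with a barrier of 15.5 kcal/mol at ωB97X-D/def2-SVP//B3LYP-D3(BJ)/def2-SVP in the gas phase, in electronic energy, above the separated molecules. Its partner has a barrier of 21.5 kcal/mol at ωB97X-D/def2-TZVP//B3LYP-D3(BJ)/def2-SVP in the gas phase, in electronic energy, above the separated molecules. Next stands a barrier of 15.8 kcal/mol at M06-2X/6-311+G(d,p)//B3LYP-D3(BJ)/def2-SVP in the gas phase, in electronic energy, above the separated molecules. The saddle point then carries a barrier of 16.2 kcal/mol at PBE0-D3(BJ)/def2-TZVP//B3LYP-D3(BJ)/def2-SVP in the gas phase, in electronic energy, above the separated molecules. The round closes with a barrier of 18.6 kcal/mol at ωB97M-V/def2-TZVP//B3LYP-D3(BJ)/def2-SVP in the gas phase, in electronic energy, above the separated molecules.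

What lies between the two sides of the step? The geometry's own level gives a reaction energy of -25.2 kcal/mol at B3LYP-D3(BJ)/def2-SVP in the gas phase, in electronic energy, between the separate, relaxed molecules of the two sides. For the pair that shares a functional, the calculation has a reaction energy of -31.5 kcal/mol at ωB97X-D/def2-SVP//B3LYP-D3(BJ)/def2-SVP in the gas phase, in electronic energy, between the separate, relaxed molecules of the two sides and a reaction energy of -23.9 kcal/mol at ωB97X-D/def2-TZVP//B3LYP-D3(BJ)/def2-SVP in the gas phase, in electronic energy, between the separate, relaxed molecules of the two sides. Next stands a reaction energy of -29.7 kcal/mol at M06-2X/6-311+G(d,p)//B3LYP-D3(BJ)/def2-SVP in the gas phase, in electronic energy, between the separate, relaxed molecules of the two sides. The remaining two levels give a reaction energy of -25.6 kcal/mol at PBE0-D3(BJ)/def2-TZVP//B3LYP-D3(BJ)/def2-SVP in the gas phase, in electronic energy, between the separate, relaxed molecules of the two sides and a reaction energy of -27.8 kcal/mol at ωB97M-V/def2-TZVP//B3LYP-D3(BJ)/def2-SVP in the gas phase, in electronic energy, between the separate, relaxed molecules of the two sides.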